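The groups at the reacting atoms can be read straight off the drawing of the reaction: `C/[N+:6]([CH2-:4])=[CH:7]\[C:2](C)=O.C[C:1]#[C:8]CC#N>>C[N:6]1[CH2:4][C:1](C)=[C:8](CC#N)[C@@H:7]1[C:2](C)=O`. The step drawn here, read from left to right, is a 1,3-dipolar cycloaddition of an azomethine ylide to an alkyne. In the ylide, N6 carries a methyl group and the positive formal charge, C4 is a methylene end with the negative formal charge, and C7 carries one hydrogen and an acetyl group, attached through C2. In the alkyne, C1 carries a methyl group, and C8 carries a methylene group with a cyano group on it. Two bonds form: C7-C8 joins the acetyl-bearing carbon of the ylide to the alkyne carbon with the cyanomethyl group, and C4-C1 joins the methylene end to the alkyne carbon with the methyl group. The C8-C1 triple bond of the alkyne is drawn as a double bond in the product, and the carbon-nitrogen double bond of the ylide as a single bond. The product is a neutral five-membered ring of N6, C4, C1, C8 and C7, with C7 as a new stereocentre. Barriers from the separated molecules, in electronic energy, in the gas phase, on geometries optimised at B3LYP-D3(BJ)/def2-SVP. This step's barrier reads 2.0 kcal/mol at B3LYP-D3(BJ)/def2-SVP and 5.1 kcal/mol at B3LYP-D3(BJ)/def2-TZVP, a move by +3.1 kcal/mol. That move has a median of +2.9 kcal/mol in its class (209 steps computed alike) and runs from +2.3 kcal/mol to +3.4 kcal/mol in eight of ten: this step lies inside that span. The barrier at B3LYP-D3(BJ)/def2-TZVP of a next step computed alike is estimated by its barrier at B3LYP-D3(BJ)/def2-SVP with the class's median added, give or take 0.6 kcal/mol: eight of ten or more of the steps counted came within the allowance. With nothing added this step's barriers at B3LYP-D3(BJ)/def2-SVP and at B3LYP-D3(BJ)/def2-TZVP lie 3.1 kcal/mol apart; the sum with the median is 4.9 kcal/mol, 0.2 kcal/mol the distance left: within the allowance. This step belongs to the 209 steps counted.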